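The forecaster saw the two drawn molecules, the list of bonds that change, and the level and medium of the calculation to come; it saw no energy, no length and no bond order. The whole step is `N[C:2](N)=[N:5]O.C[CH2:6][CH3:3]>>C[CH:6]=[CH2:3].N[CH:2](N)[NH:5]O`. As for the names used below, partner A is `C[CH2:6][CH3:3]`, which bears H6, C3, C6 and H3, and partner B is `N[C:2](N)=[N:5]O`, which bears C2 and N5. Read off the drawing, the hydrocarbon hands over two hydrogen atoms from neighbouring carbons. C6-H6 breaks and C3-H3 breaks, while H6-C2 forms at the carbon that bears the two amino groups and H3-N5 forms at the nitrogen that bears the hydroxyl group. What is left behind is `[CH2:3]=[CH:6]C`, in which C6-C3 rises to a double bond, and the other molecule becomes `N[CH:2](N)[NH:5]O`, in which C2-N5 drops to a single bond. The reacting atoms H6, C2, N5, H3, C3 and C6 close a ring of six atoms at the transition state.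

From this the forecaster reasoned toward a barrier. It reasoned that two strong bonds to hydrogen have to be given up on the hydrocarbon side, and that only a pi bond between the two carbons would come back there. The accepting double bond was thought to repay part of this cost. Moving two hydrogens at once from an alkane without any activating group through a six-membered ring should therefore be expensive, in the forecaster's view. On the place of the saddle point, the forecaster argued that the step should cost energy overall and that both hydrogens would have to travel a good part of their way before the new pi bond could build up; it concluded that the transition state would be late. For the lengths, the forecaster expected C3-H3 to be clearly stretched at the saddle. The new contact H6-C2 should, it thought, be a shade longer than that, since the transfer to a trigonal carbon would still be incomplete there.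

The geometry comes first. In the optimised reactant complex the terminal bond starts from a C3-H3 distance of 1.10 Å at the reactant end of the path, and the saddle point has a C3-H3 distance of 1.48 Å at the transition state. On this breaking bond, the forecast of 1.42 Å for C3-H3 is 0.06 Å shorter than the calculated value and counts as a hit. The other hydrogen sits between its two carbons, with a C6-H6 distance of 1.36 Å on one side and an H6-C2 distance of 1.35 Å on the other. The forecast of 1.45 Å for H6-C2 is 0.10 Å longer than the calculated value and counts as a hit. The guess that H6-C2 would be a shade longer than C3-H3 does not hold, however: H6-C2 is the shorter of the two. The remaining contact, at nitrogen, shows an H3-N5 distance of 1.23 Å. The saddle point carries a single imaginary frequency of 1626i cm-1, and within that motion C3-H3 makes up 27% of the stretching of the four forming and breaking bonds in the imaginary mode.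

How far has each bond come? A convention is needed for this question: bond orders are Wiberg bond orders in the IAO basis and charges are IAO charges, at B3LYP-D3(BJ)/def2-SVP. For the hydrogen that goes from carbon to carbon, C6-H6 has covered 51% of the way to its product bond order at the transition state, and H6-C2 has covered 50% of the way to its product bond order. For the hydrogen that goes to nitrogen, C3-H3 has covered 63% of the way to its product bond order, and H3-N5 has covered 62% of the way to its product bond order. Over the whole set, the four forming and breaking bonds have made 57% of their change in bond order on average. Regarding the course of the path, along the path the bonds change in one stage. Where the saddle point lies on it is now settled: the blind forecast that the transition state would be late does not hold: this is a central transition state.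

The energies remain, and their convention is this: the level is M06-2X/def2-TZVP//B3LYP-D3(BJ)/def2-SVP in the gas phase and the energies are given in electronic energy, unless something else is named; a barrier is counted from the complex of the two partners. A split of the climb into the cost of deforming each molecule and the return from their contact is available, and the 63.1 kcal/mol of electronic energy to distort partner A, the 24.0 kcal/mol of electronic energy to distort partner B and the electronic interaction energy of -25.2 kcal/mol between them add up to the barrier of 61.9 kcal/mol in electronic energy above the separated molecules at B3LYP-D3(BJ)/def2-SVP in the gas phase. Between the minima the calculation finds a 27.7 kcal/mol reaction energy in electronic energy between the minima at the two ends of the path at M06-2X/def2-TZVP//B3LYP-D3(BJ)/def2-SVP in the gas phase. A second functional on the same geometries yields a barrier of 74.1 kcal/mol in electronic energy above the complex of the two partners at ωB97M-V/def2-TZVP//B3LYP-D3(BJ)/def2-SVP in the gas phase. The reference value for the step is a barrier of 73.1 kcal/mol in electronic energy above the complex of the two partners at M06-2X/def2-TZVP//B3LYP-D3(BJ)/def2-SVP in the gas phase. Against this number, the blind forecast of 57.0 kcal/mol for the barrier in electronic energy above the complex of the two partners at M06-2X/def2-TZVP//B3LYP-D3(BJ)/def2-SVP in the gas phase lies 16.1 kcal/mol under the calculated value.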